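Which bonds have to be made and which broken, by their labels, in `C/[N:9]=[CH:3]/[CH:8]=[C:6](/c1cccc([N+](=O)[O-])c1)[O:1][C:5](C)=O>>C[N:9](/[CH:3]=[CH:8]\[C:6](c1cccc([N+](=O)[O-])c1)=[O:1])[C:5](C)=O`?

The step drawn here, read from left to right, is a 1,5-shift of an acyl group from oxygen to nitrogen.

The bond to make is N9-C5 and the bond to break is O1-C5, with C5 as the atom that passes from O1 to N9. In the reactant, C5 is the carbonyl carbon of an acetyl group: it carries a methyl group and a doubly bonded oxygen, and its single bond to O1 makes the molecule an enol ester. O1 is bonded to C6, which also bears a phenyl ring with a nitro group in the meta position. C6 is doubly bonded to C8, C8 singly bonded to C3, and C3 doubly bonded to N9, so O1 and N9 stand at the two ends of an unbranched chain through C6, C8 and C3. C3 and C8 each carry one hydrogen. N9 is an imine nitrogen with a methyl group as its other substituent.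

The product carries the acetyl group on N9, an amide nitrogen with three carbon neighbours: the methyl carbon, C3 and C5. O1 is the ketone oxygen at C6. Along the chain the drawing exchanges double and single bonds: C6-O1 rises to a double bond, C8-C6 drops to a single bond, C3-C8 rises to a double bond, and N9-C3 drops to a single bond.

Nothing was optimised in a solvent model: the gas-phase geometries are kept, and the energy in such a model is computed on them as they are; one level serves throughout, B3LYP-D3(BJ)/def2-SVP, and the energies are electronic; as its zero a barrier has the reactant at its lowest located minimum.

For this step a barrier of 7.5 kcal/mol in the gas phase stands beside one of 7.1 kcal/mol in a conductor-like polarizable continuum model of toluene: a change of -0.4 kcal/mol.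

Looking at all 155 counted steps of this class, the barrier shifts by a median of -0.9 kcal/mol, in eight of ten steps by -1.5 kcal/mol to -0.2 kcal/mol; this step is one of the counted; it lies within that span.

With a further step of the class in view, take 0.9 kcal/mol off its barrier in the gas phase to estimate the one in the conductor-like model of toluene; the margin on that is 0.7 kcal/mol, the farthest that the span runs from its median; such a margin leaves the continuum model's own error aside; at 0.7 kcal/mol the margin is over half of the median's 0.9 kcal/mol: the rule says which way the barrier shifts rather than how far.

With this step's own numbers the rule reads 7.5 kcal/mol less 0.9 kcal/mol, or 6.6 kcal/mol, and the calculation in the conductor-like model of toluene has 7.1 kcal/mol; the gap, 0.5 kcal/mol, lies inside the margin; with nothing taken off the gap would be 0.4 kcal/mol: on this step the rule does worse than leaving the barrier as it is.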